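`c1ccc([C:1]2=[N:3][C@@H:2](c3ccccn3)[CH2:7]2)cc1`

A phenyl group sits on C1 and a pyridyl group, bound through the ring carbon next to the pyridine nitrogen, sits on C2 in the step `c1ccc([C:1]2=[N:3][C@@H:2](c3ccccn3)[CH2:7]2)cc1>>c1ccc([C:1](/[N:3]=[CH:2]/c2ccccn2)=[CH2:7])cc1`. These two groups stay on the same two atoms in the product `[CH2:7]=[C:1](/[N:3]=[CH:2]/c1ccccn1)c1ccccc1`. C2 also bears one hydrogen, and it is the one stereocentre of the reactant `c1ccc([C:1]2=[N:3][C@@H:2](c3ccccn3)[CH2:7]2)cc1`. C7 is a methylene group with two hydrogens, and N3 carries no substituent. The reactant is a four-membered ring of three carbons and one nitrogen, with one double bond in the ring. As drawn, from left to right, this step is a four-electron ring opening of a 1-azetine.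

Around the ring the atoms run C1, N3, C2, C7 and back to C1. C1 is joined to N3 by the double bond and to C7 by a single bond. C2 is joined to N3 and to C7 by single bonds. C1 and C2 are not bonded to each other: N3 links them on one side of the ring and C7 on the other. The phenyl group and the pyridyl group therefore stand on the two ring atoms that share no bond.

One bond breaks: C7-C2, the ring bond between the methylene carbon and the carbon that bears the pyridyl group. The loss of this bond opens the ring, and the atoms C7, C1, N3 and C2 remain linked as an open chain in that order. No bond forms between atoms that were unbonded in the reactant. C7-C1 rises to a double bond, so C7 becomes a methylene end. C1-N3 drops to a single bond. N3-C2 rises to a double bond, so C2 ends with three neighbours and is no longer a stereocentre. The product has two double bonds, joined by the single bond C1-N3. The phenyl ring is attached to C1, an atom of the C7-C1 double bond, and the pyridine ring is attached to C2, an atom of the N3-C2 double bond. As drawn, C1 and the pyridyl group stand trans across the N3-C2 double bond.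

A bond's progress is the share made of its change in Wiberg bond order from end to end of the path; the energies, electronic, in the gas phase, at B3LYP-D3(BJ)/def2-SVP, count from the minimum at the reactant end of the path. 28.5 kcal/mol up to the saddle point, -6.6 kcal/mol from end to end of the path. The saddle point in numbers: C7-C2 2.10 Å (bond order 0.55). There the breaking bond has come 46% of its way; in its class, 284 steps computed alike, the median is 46% and eight of ten lie between 44% and 50%: this step lies inside that span. Cut in two at their median reaction energy, -6.2 kcal/mol, these steps part so: the more downhill half has its saddle points at a median of 45%, the other half at 47%: in this class the bonds have come less far at the saddle points of the more downhill steps; this step is of the more downhill half. From class to class: of the 87 classes computed alike, the third whose median reaction energies are the most downhill (-107.9 kcal/mol to -31.5 kcal/mol) has its classes' saddle points at a median of 27%, the middle third 39%, the third at the uphill end (-9.5 kcal/mol to +39.7 kcal/mol) 51%; this step's class, at -6.2 kcal/mol, is of the last third; for related steps textbooks know this direction, the more downhill the earlier the saddle point, as the Hammond postulate. Eight of ten or more of the steps of this step's class keep within 4 points of its median; allow for as much on a next step of the class; less far the more downhill that next step is.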